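In `CC(=O)/[CH:9]=[N+:4](/C)[O-:7].CC(=O)N(C)[CH:6]=[CH2:5]>>CC(=O)N(C)[C@@H:6]1[C@@H:9](C(C)=O)[N:4](C)[O:7][CH2:5]1`, an acetyl group sits on C9, a methyl group and O7 sit on N4, C6 carries a nitrogen that bears a methyl and an acetyl group, and C5 is a plain methylene end. The step drawn here, read from left to right, is a 1,3-dipolar cycloaddition of a nitrone to an alkene. C9-C6 and O7-C5 are the two new bonds, and they close a five-membered ring of C9, N4, O7, C5 and C6. In that ring C9-N4 drops to a single bond, and C6-C5 drops to a single bond as well. The acetyl group stays on C9 and the amide nitrogen stays on C6, so those two groups end up on neighbouring ring carbons.

From the structures one would expect the acetyl group on C9 to make the dipole poor in electrons and the amide nitrogen to make the alkene rich in them, and that pairing should ease the barrier. The forecaster reasoned that joining C9 to the nitrogen-bearing C6 would give back part of that advantage. It expected the trade of two pi bonds for two sigma bonds to release energy, but it thought the conjugation lost in both molecules would trim that release. The product should recover none of that conjugation.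

For the numbers that follow, here the level is ωB97M-V/def2-TZVP//B3LYP-D3(BJ)/def2-SVP in the gas phase, energies are told in electronic energy and a barrier is measured from the separated molecules, save where something else is named. The path computed for this step runs through the endo saddle point. The calculation finds a 19.4 kcal/mol barrier at ωB97M-V/def2-TZVP//B3LYP-D3(BJ)/def2-SVP in the gas phase, in electronic energy, above the separated molecules. The blind forecast of 14.5 kcal/mol for the barrier in electronic energy above the separated molecules at ωB97M-V/def2-TZVP//B3LYP-D3(BJ)/def2-SVP in the gas phase was 4.9 kcal/mol too low.

That figure is only one way to quote the same saddle point, so it pays to walk through the kinds of energy. Next on the ladder comes a 20.4 kcal/mol barrier at ωB97M-V/def2-TZVP//B3LYP-D3(BJ)/def2-SVP in the gas phase, in electronic energy with zero-point energy, above the separated molecules. Enthalpy brings a 19.9 kcal/mol barrier at ωB97M-V/def2-TZVP//B3LYP-D3(BJ)/def2-SVP in the gas phase, in enthalpy, above the separated molecules. The next kind is free energy, and the step there carries a 33.9 kcal/mol barrier at ωB97M-V/def2-TZVP//B3LYP-D3(BJ)/def2-SVP in the gas phase, in free energy (harmonic, 1 atm), above the separated molecules. The treatment of low modes after Grimme gives each vibration an entropy between that of a harmonic oscillator and that of a free rotor, closer to the rotor the softer the vibration, while zero-point energy and enthalpy stay harmonic. With that treatment the step has a 34.6 kcal/mol barrier at ωB97M-V/def2-TZVP//B3LYP-D3(BJ)/def2-SVP in the gas phase, in free energy (low modes after Grimme, 1 atm), above the separated molecules. The standard state comes next, with a 32.0 kcal/mol barrier at ωB97M-V/def2-TZVP//B3LYP-D3(BJ)/def2-SVP in the gas phase, in free energy (harmonic, 1 M), above the separated molecules beside a 32.7 kcal/mol barrier at ωB97M-V/def2-TZVP//B3LYP-D3(BJ)/def2-SVP in the gas phase, in free energy (low modes after Grimme, 1 M), above the separated molecules.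

So far the count has started from the separated molecules. The two molecules can also settle into a complex first, and that gives a second place to start. Counted from there, the step shows a 20.6 kcal/mol barrier at ωB97M-V/def2-TZVP//B3LYP-D3(BJ)/def2-SVP in the gas phase, in electronic energy, above the complex of the two partners. The free-energy figure from that start is a 24.4 kcal/mol barrier at ωB97M-V/def2-TZVP//B3LYP-D3(BJ)/def2-SVP in the gas phase, in free energy (harmonic, 1 atm), above the complex of the two partners. Counted from the complex of the two partners the barrier in electronic energy at B3LYP-D3(BJ)/def2-SVP in the gas phase is 3.2 kcal/mol higher than counted from the separated molecules. The depth of the complex is no sharp number here: in a double-zeta basis close partners borrow each other's basis functions, and that lowers both the complex and the transition state by a few kcal/mol against the separated molecules.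

Last comes where the step leads. The path closes with a reaction energy of -26.0 kcal/mol at ωB97M-V/def2-TZVP//B3LYP-D3(BJ)/def2-SVP in the gas phase, in electronic energy, between the minima at the two ends of the path. The calculation also has a reaction energy of -18.4 kcal/mol at B3LYP-D3(BJ)/def2-SVP in the gas phase, in electronic energy, between the minima at the two ends of the path. The step shows a reaction energy of -27.8 kcal/mol at ωB97M-V/def2-TZVP//B3LYP-D3(BJ)/def2-SVP in the gas phase, in electronic energy, between the separate, relaxed molecules of the two sides. The blind forecast of -23.0 kcal/mol for the reaction energy in electronic energy between the separate, relaxed molecules of the two sides at ωB97M-V/def2-TZVP//B3LYP-D3(BJ)/def2-SVP in the gas phase was 4.8 kcal/mol too high.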